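The bond to be made in `[H]/N=[CH:7]/[C:6](O)=[CH:1]/N>>N=[C:7]=[C:6](O)[CH2:1]N` is C1-H7, and the bond to be broken is C7-H7. Sorted by what happens to the bonds, this step stands with steps that start from one molecule, from a public data set, recomputed alike, in which likewise a carbon-hydrogen bond forms, a carbon-hydrogen bond breaks, a carbon-carbon single bond becomes a double bond and a carbon-carbon double bond becomes a single bond. In the steps of one class the same bonds change and the same ones share an atom; the members have at most 8 non-hydrogen atoms.

What is the starting molecule? It is an open chain of three carbons, with an imine at one end and an enol in the middle. C7 carries H7 and a double bond to a nitrogen that bears one hydrogen. C6 carries a hydroxyl group and stands between C7 and C1. C1 carries one hydrogen and an amino group, and C6-C1 is the carbon-carbon double bond of the chain.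

Where does H7 go? It passes from C7 to C1, the two carbons attached to C6. At the saddle point, C1, C6, C7 and H7 form a ring of four atoms.

What happens in the carbon chain? C6-C7 rises to a double bond, and C6-C1 drops to a single bond.

What is new in the product? C7 now bears no hydrogen and stands between two double bonds, one to nitrogen and one to C6: the product is a ketenimine. C1 is a methylene carbon bearing the amino group.

Barriers from the minimum at the reactant end of the path, in electronic energy, in the gas phase, on geometries optimised at B3LYP-D3(BJ)/def2-SVP. This step's barrier reads 76.6 kcal/mol at B3LYP-D3(BJ)/def2-SVP and 79.4 kcal/mol at ωB97M-V/def2-TZVP, a move by +2.8 kcal/mol. In its class, 194 steps computed alike, the same change comes to +2.6 kcal/mol in the median and to between +1.6 kcal/mol and +4.5 kcal/mol in eight of ten: this step lies inside that span. Add the class's median to a barrier at B3LYP-D3(BJ)/def2-SVP: in eight of ten or more of these steps the sum lay within 1.9 kcal/mol of the barrier at ωB97M-V/def2-TZVP; on a next step of the class allow for as much. Taken as it is, this step's barrier at B3LYP-D3(BJ)/def2-SVP misses the one at ωB97M-V/def2-TZVP by 2.8 kcal/mol; once the median is added the distance is 0.2 kcal/mol (the sum: 79.2 kcal/mol): within the allowance. This step is itself among the 194 steps counted.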